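`O=[N+]([O-])c1cccc([C@H:2]2[CH:7]=[CH:8][CH2:3][S@:9](=O)[O:6]2)c1>>O=[N+]([O-])c1cccc(/[CH:2]=[CH:7]/[CH:8]=[CH2:3])c1.O=[S:9]=[O:6]`

`CC(C)C[C@H:2]1[CH:7]=[CH:8][CH2:3][S@:9](=O)[O:6]1>>CC(C)C/[CH:2]=[CH:7]/[CH:8]=[CH2:3].O=[S:9]=[O:6]`

As drawn, from left to right, either reaction is a retro-hetero-Diels-Alder loss of sulfur dioxide from a sultine to a diene.

The six-membered ring is common to the 3-nitrophenyl member and the isobutyl member. Its atoms, in sequence, are C2, C7, C8, C3, S9 and O6, with O6 bonded back to C2. C7 and C8 share the ring's carbon-carbon double bond, C3 is a methylene bonded to S9, and S9 also bears one doubly bonded oxygen outside the ring. C2 and S9 are both stereocentres as drawn.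

In both members, two bonds break, C3-S9 and C2-O6, and the ring opens at both places. C8-C7 drops to a single bond. C3-C8 rises to a double bond, C7-C2 rises to a double bond, and O6-S9 rises to a double bond.

The one group that is changed stands on C2, so it sits directly on a reacting atom. In the 3-nitrophenyl member, C2 bears a benzene ring with a nitro group meta to the ring carbon attached to C2. In the isobutyl member, C2 bears a methylene carbon attached to a carbon with two methyl groups.

The products of each member are sulfur dioxide, made up of S9, O6 and the oxygen from outside the ring, and a diene with the chain C2, C7, C8, C3. This diene has a methylene end at C3, keeps the changed group on C2, and is trans about C2-C7 as drawn.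

The level and the medium stay the same throughout: B3LYP-D3(BJ)/def2-SVP, in the gas phase; two barriers that lie 1.0 kcal/mol or less apart count as too close to call; both kinds of energy are asked on one set of geometries, optimised at B3LYP-D3(BJ)/def2-SVP, with the harmonic frequencies from there; either member's barrier starts from the reactant at its lowest located minimum; for the free energies every molecule counts as an ideal gas at 1 atm and 298.15 K.

The 3-nitrophenyl member's barrier stands at 15.9 kcal/mol and the isobutyl member's at 15.9 kcal/mol in electronic energy; no gap shows to the tenth: too close to call.

The 3-nitrophenyl member comes to a barrier of 15.1 kcal/mol in free energy, the isobutyl member to one of 13.8 kcal/mol; the gap is 1.3 kcal/mol, and the lower barrier is the isobutyl member's.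

The change from electronic energy to free energy moves the 3-nitrophenyl member's barrier by -0.8 kcal/mol and the isobutyl member's by -2.1 kcal/mol; taken as the isobutyl member's barrier less the 3-nitrophenyl member's, the gap is 0.0 kcal/mol in electronic energy and -1.3 kcal/mol in free energy, a move of 1.3 kcal/mol.

For the 240 pairs counted in this class, which 221 reactions make up, a gap moves by 0.3 kcal/mol in the median where a barrier moves by 2.0 kcal/mol (sizes alone), and by 0.6 kcal/mol or less in eight pairs of ten; where the gap is called in electronic energy, in 117 pairs, the order holds in free energy in 109, turns in none and is too close to call in 8; this pair is one of those counted.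

As for a further pair of this class, the gap in electronic energy carries over to free energy as it is, within 0.6 kcal/mol in eight cases of ten; against a gap's 0.3 kcal/mol, a barrier's own median move is 2.0 kcal/mol: twice as much or more; what is counted is how the change of the kind of energy carries through a pair, not the error of the harmonic treatment.

Here the gap moves by 1.3 kcal/mol and so lies beyond the 0.6 kcal/mol that eight of ten keep; the order of the two is too close to call in electronic energy and called in free energy, with the isobutyl member the lower.

How often such an estimate holds was counted on some computed cases of the class; for further cases it may hold less often.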